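Start with what the forecaster could see, and what it could not. It had the drawn structures, the list of bonds that change, and the question asked; it had no number from any calculation. You have the same starting material in front of you: `C#[C:4][CH:1](C)[O:9][C:3](N)=O`. C1 carries a methyl group, the alkynyl carbon C4 and the oxygen O9. O9 is tied to the carbonyl carbon C3, and C3 bears an amino group. What has to happen? C3-C4 forms, C1-C4 breaks and C3-O9 breaks. You end with `C[CH:1]=[O:9]` and `C#[C:4][C:3](N)=O`. The reacting atoms C1, C4, C3 and O9 close a ring of four atoms at the transition state.

How did the forecaster reason from there? The forecaster argued that a ring of four reacting atoms should give poor orbital overlap at the migrating carbon. It reasoned that no charge separation could be well stabilised without a surrounding medium, so the step should be intrinsically costly. The forecaster thought that the compact, linear alkynyl carbon would bridge between C1 and C3 rather easily. It reasoned that the amino group would make C3 a poorer partner for the new carbon-carbon bond, which should add somewhat to the cost. The forecaster judged the exchange of bonds to be roughly even in energy, so it expected a transition state that is neither early nor late. From that it expected C3-C4 to be partly made, and it expected C3-O9 to be stretched yet still partly intact.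

Now turn to the optimised saddle point, beginning with its geometry. For the new carbon-carbon bond you find a C3-C4 distance of 1.79 Å at the transition state, on the way to a C3-C4 distance of 1.47 Å at the product end of the path. The blind forecast of 2.05 Å for C3-C4 at the transition state is 0.26 Å longer than the calculated value.

And the carbon-oxygen bond that has to go? It sets out from a C3-O9 distance of 1.36 Å at the reactant end of the path, and the saddle point shows a C3-O9 distance of 1.92 Å at the transition state. On this distance, the forecast of 1.85 Å for C3-O9 is 0.07 Å shorter than the calculated value and counts as a hit.

How far along is each bond? A word on definitions comes before that: charges are IAO charges and bond orders are Wiberg bond orders in the IAO basis. In these terms, C3-C4 has made 51% of its change in bond order at the transition state, and C1-C4 has made 35% of its change in bond order. For the third bond, C3-O9 has made 66% of its change in bond order. The three forming and breaking bonds have made 51% of their change in bond order on average. Where does that place the saddle point on the path? The blind forecast that the transition state would be central holds: the transition state is central.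

You still need the height of the climb. One convention is needed here: barriers are counted from the minimum at the reactant end of the path; unless something else is named they are given in electronic energy, in the gas phase, at B3LYP-D3(BJ)/def2-SVP. Two other functionals were tried on the same geometries. One of them yields a barrier in electronic energy above the minimum at the reactant end of the path at M06-2X/def2-TZVP//B3LYP-D3(BJ)/def2-SVP in the gas phase that comes to 90.4 kcal/mol. The other yields a barrier in electronic energy above the minimum at the reactant end of the path at ωB97M-V/def2-TZVP//B3LYP-D3(BJ)/def2-SVP in the gas phase that comes to 87.8 kcal/mol. At the level of the geometry itself, the calculation finds a barrier in electronic energy above the minimum at the reactant end of the path at B3LYP-D3(BJ)/def2-SVP in the gas phase that comes to 84.2 kcal/mol. Regarding this number, the blind forecast of 58.0 kcal/mol for the barrier in electronic energy above the minimum at the reactant end of the path at B3LYP-D3(BJ)/def2-SVP in the gas phase lies 26.2 kcal/mol under the calculated value.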